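The phenyl member is drawn as `c1ccc([CH:8]=[N+:6]=[N-:4])cc1.c1coc([C:2]#[CH:9])c1>>c1ccc([C@H:8]2[N:6]=[N:4][C:2](c3ccco3)=[CH:9]2)cc1`, and the acetyl member as `CC(=O)[CH:8]=[N+:6]=[N-:4].c1coc([C:2]#[CH:9])c1>>CC(=O)[C@H:8]1[N:6]=[N:4][C:2](c2ccco2)=[CH:9]1`. Both share the alkyne `[CH:9]#[C:2]c1ccco1`, which carries a furan ring on C2 and a hydrogen on C9. The one group that varies stands on C8, the carbon end of the diazo unit: a phenyl ring in `[N-:4]=[N+:6]=[CH:8]c1ccccc1` and an acetyl group in `CC(=O)[CH:8]=[N+:6]=[N-:4]`. The change therefore sits directly on an atom that gains a bond. The new bonds are C8-C9 and N4-C2, and a ring of five atoms closes. In the drawn product, C8-N6 drops to a single bond and C9-C2 drops to a double bond.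

The forecaster reasoned that an acetyl group on C8 would pull the negative charge of the dipole onto the carbonyl oxygen and leave the dipole a poorer nucleophile. The forecaster judged that a phenyl group would delocalize that charge far more weakly and keep C8 a good nucleophile. The forecaster expected the phenyl member to have the lower barrier and guessed a size for the gap.

The level is ωB97M-V/def2-TZVP//B3LYP-D3(BJ)/def2-SVP in the gas phase, the energies are given in electronic energy and a barrier is counted from the separated molecules, unless something else is named. On the direction of the effect, the blind forecast that the phenyl member would have the lower barrier holds: the barrier in electronic energy above the separated molecules at ωB97M-V/def2-TZVP//B3LYP-D3(BJ)/def2-SVP in the gas phase for the phenyl member, 14.0 kcal/mol, is lower than that for the acetyl member, 16.9 kcal/mol. As for the size, the blind forecast of 4.0 kcal/mol for the gap by which the phenyl member would lie below the other, both barriers taken in electronic energy above the separated molecules at ωB97M-V/def2-TZVP//B3LYP-D3(BJ)/def2-SVP in the gas phase, came out 1.1 kcal/mol too large, which counts as a hit. With acetyl exchanged for phenyl on C8, the barrier in electronic energy above the separated molecules at ωB97M-V/def2-TZVP//B3LYP-D3(BJ)/def2-SVP in the gas phase of the phenyl member lies 2.9 kcal/mol below that of the acetyl member. Beside these stands a second pair of barriers: the barrier in electronic energy above the separated molecules at B3LYP-D3(BJ)/def2-SVP in the gas phase for the phenyl member, 10.7 kcal/mol, is lower than that for the acetyl member, 13.5 kcal/mol. For the whole step, the reaction energy in electronic energy between the separate, relaxed molecules of the two sides at ωB97M-V/def2-TZVP//B3LYP-D3(BJ)/def2-SVP in the gas phase for the acetyl member, -51.6 kcal/mol, is higher than that for the phenyl member, -55.5 kcal/mol.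

What remains is a look inside the two transition states. By bond order is meant the Wiberg bond order in the IAO basis, by charge the IAO charge, at B3LYP-D3(BJ)/def2-SVP. At both transition states the reacting atoms form a ring of five atoms, and that of the acetyl member is s-trans: the carbonyl oxygen lies on the side of its bond to C8 away from the double bond C8-N6. The transition state is early in both members. For the two new bonds and the two alkyne carbons, the two members are about the same in the share of its change in bond order that C8-C9 has made, the share of its change in bond order that N4-C2 has made, the charge on C9 and the charge on C2, all at the transition state. At the atom that carries the varied group, the charge on C8 at the transition state of the acetyl member, -0.16 e, is more negative than that at the transition state of the phenyl member, -0.12 e. On the terminal nitrogen of the diazo unit, the charge on N4 at the transition state of the acetyl member, -0.05 e, is more positive than that at the transition state of the phenyl member, -0.09 e.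

Which charge at the transition state goes along with the barrier in this pair?

In this pair the lower barrier in electronic energy above the separated molecules at ωB97M-V/def2-TZVP//B3LYP-D3(BJ)/def2-SVP in the gas phase goes with the more negative charge on N4 at the transition state.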